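The question is what separates the endo path from the exo path when the aldehyde `CCC[CH:8]=[O:3]` adds across the diene `C1CC12[CH:9]=[CH:7][CH:5]=[CH:6]2`, and how high each barrier is.

The two paths start from the same two molecules and change the same bonds, as the endo reaction makes plain: `C1CC12[CH:9]=[CH:7][CH:5]=[CH:6]2.CCC[CH:8]=[O:3]>>CCC[C@H:8]1[C@@H:9]2C3(CC3)[C@@H:6]([CH:5]=[CH:7]2)[O:3]1`. The diene is a five-membered ring, and one of its ring carbons, bonded to C9 and to C6, is also part of a three-membered ring. C9 and C6 are the two ends of the diene. The aldehyde brings C8, which carries the propyl group, and O3. C8 meets C9, and O3 meets C6. C9-C8 forms, C6-O3 forms, and the atoms C9, C7, C5, C6, O3 and C8 then make up a six-membered ring. C8-O3 drops to a single bond. C9-C7 drops to a single bond. C5-C6 drops to a single bond. C7-C5 rises to a double bond. The three-membered ring stays intact throughout.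

The fork lies in the name of the path and in the product. The endo path leads to `CCC[C@@H:8]1[O:3][C@@H:6]2[CH:5]=[CH:7][C@H:9]1C21CC1`, and the exo path leads to `CCC[C@H:8]1[O:3][C@@H:6]2[CH:5]=[CH:7][C@H:9]1C21CC1`. These two products differ in the configuration at C8.

Before the paths are followed, the conventions for the bonds and atoms need stating: charges are IAO charges and bond orders are Wiberg bond orders in the IAO basis, at B3LYP-D3(BJ)/def2-SVP. At each transition state, which of the two new bonds has come further? Where does each transition state stand on its path? What barrier does each path have, and what differs between the two saddle points?

Take the endo path, with its two new bonds. At the endo transition state, C6-O3 is less advanced than C9-C8. Now the exo path, with the same pair of bonds. C9-C8 is further along than C6-O3 at the exo transition state. Where do these saddle points lie between the starting molecules and the products? The transition state is central in both paths.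

Next comes the height of each saddle point. Unless something else is named, barriers are counted from the separated molecules and given in electronic energy, in the gas phase, at ωB97M-V/def2-TZVP//B3LYP-D3(BJ)/def2-SVP. In the calculation, from the exo path to the endo path the barrier in electronic energy above the separated molecules at ωB97M-V/def2-TZVP//B3LYP-D3(BJ)/def2-SVP in the gas phase goes down by 2.4 kcal/mol, from 26.1 kcal/mol to 23.7 kcal/mol. That gives the verdict: the endo path is favoured over the exo path, of the paths computed.

What tells the two transition states apart? The places to look are the two forming bonds and the charges on the four atoms that carry them. Side by side, the two paths are about the same in the C9-C8 distance, the C6-O3 distance, the charge on C9, the charge on C6, the charge on C8 and the charge on O3, all at the transition state.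

Now the far end of each path: how do the two products compare in energy? The reaction energy in electronic energy between the separate, relaxed molecules of the two sides at ωB97M-V/def2-TZVP//B3LYP-D3(BJ)/def2-SVP in the gas phase on the exo path, -6.6 kcal/mol, and that on the endo path, -6.9 kcal/mol, are about the same.

A last pair of barriers comes from the method used for the geometries. The barrier in electronic energy above the separated molecules at B3LYP-D3(BJ)/def2-SVP in the gas phase on the exo path, 22.5 kcal/mol, is higher than that on the endo path, 20.9 kcal/mol.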